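Which bonds change in the step `C/[N:3]=[C:5](\O)C[NH:9][CH3:4]>>C[N:3]([C@:5]1(O)C[NH:9]1)[CH3:4]`, and what is its barrier?

As drawn, N3 carries a methyl group, bears no hydrogen and is joined by a double bond to C5. C5 also carries a hydroxyl group and a methylene carbon. That methylene carbon is bonded to N9, which bears one hydrogen and a second methyl group, whose carbon is C4. The two nitrogens are separated by C5 and the methylene carbon, and the molecule is an open chain with a methyl group at each end.

A class means here the same pattern of bonds that form, break or change their order, between the same elements; its members are steps of two public data sets, computed anew.

The reacting atoms are N3, C5, N9 and C4. The hydroxyl group on C5 and the methylene carbon between C5 and N9 keep their bonds. Two bonds form, one breaks, and one changes its order. N9-C5 forms, joining the nitrogen of the chain to the carbon of the double bond. C4-N9 breaks and C4-N3 forms: the methyl group of C4 passes from one nitrogen to the other with its three hydrogens. C5-N3 drops to a single bond. At the saddle point the four reacting atoms form a ring of four atoms. Each hydrogen stays on its atom, the hydroxyl hydrogen on oxygen and the other on N9. What is new in the product is a three-membered ring of C5, N9 and the methylene carbon, and a dimethylamino group on C5, with N3 as its nitrogen. C5, now bonded to four different groups, is drawn as a stereocentre: hydroxyl, dimethylamino and its two ring neighbours.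

Both barriers are electronic energies in the gas phase, counted from the minimum at the reactant end of the path, on geometries from B3LYP-D3(BJ)/def2-SVP. This step's barrier is 88.5 kcal/mol at B3LYP/def2-SVP and 87.5 kcal/mol at B3LYP-D3(BJ)/def2-SVP: it moves by -1.0 kcal/mol. Its class, 101 steps computed alike, has a median of -0.6 kcal/mol for that change, with eight of ten from -1.7 kcal/mol to +0.2 kcal/mol: this step lies inside that span. Add the class's median to a barrier at B3LYP/def2-SVP: in eight of ten or more of these steps the sum lay within 1.1 kcal/mol of the barrier at B3LYP-D3(BJ)/def2-SVP; on a next step of the class allow for as much. On this step itself 88.5 kcal/mol with the median added gives 87.9 kcal/mol, 0.4 kcal/mol from the 87.5 kcal/mol at B3LYP-D3(BJ)/def2-SVP: within that allowance; without the median added the miss is 1.0 kcal/mol; this step is one of the 101 steps counted.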